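`c1cc([C@H:8]2[N:7]=[CH:4][CH2:9]2)ccn1`

One group other than hydrogen sits on the reacting atoms, a pyridine ring on C8, in the reaction as drawn: `c1cc([C@H:8]2[N:7]=[CH:4][CH2:9]2)ccn1>>c1cc(/[CH:8]=[N:7]/[CH:4]=[CH2:9])ccn1`. That pyridine ring is joined through the carbon para to its nitrogen. Besides this ring, C8 carries one hydrogen, and as drawn it is a stereocentre of the reactant. C4 carries one hydrogen, C9 carries two, and N7 carries none. Apart from the pyridine ring, the reacting atoms bear hydrogen alone.

The reactant holds a four-membered ring made of one nitrogen and three carbons. Going round that ring from the substituted carbon, C8 is bonded to N7, N7 is joined by a double bond to C4, C4 is bonded to the methylene carbon C9, and C9 is bonded back to C8. The pyridine ring therefore stands next to N7 on one side and next to C9 on the other, on one end of the bond between C8 and C9.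

As drawn, from left to right, this step is a four-electron ring opening of a 1-azetine.

The product is an open chain, `[CH2:9]=[CH:4]/[N:7]=[CH:8]/c1ccncc1`. Read from the pyridine ring, it runs through C8, N7 and C4 and ends at C9, a methylene end. One bond breaks between the two structures, and that is C9-C8. The other three bonds that change stay in place as links between the same atoms. C9-C4 rises to a double bond. N7-C8 rises to a double bond. C4-N7 drops to a single bond.

In the product, C8 carries the pyridine ring, one hydrogen and its double bond to N7, which leaves it a stereocentre no longer. As drawn, the pyridine ring and C4 stand on opposite sides of that double bond. C4 keeps its one hydrogen, and C9 keeps its two. The bonds of the pyridine ring are the same on both sides of the arrow, and so is the bond that joins this ring to C8.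

Energies are electronic, at B3LYP-D3(BJ)/def2-SVP in the gas phase, counted from the minimum at the reactant end of the path; how far a bond has come means the share made of its change in Wiberg bond order between the path's two ends. 27.0 kcal/mol is the barrier, -12.1 kcal/mol the reaction energy. At the saddle point C9-C8 measures 2.10 Å (bond order 0.57). 44%: so far the breaking bond has come at the saddle point; over 284 steps of the class, computed alike, the median is 46%, and the middle eight tenths run from 44% to 50%: this step lies at the lower edge of that span, within a point of its end. Of these steps the half with a reaction energy of -6.2 kcal/mol or under has its saddle points at a median of 45%, the other half at 47%: in this class the bonds have come less far at the saddle points of the more downhill steps; this step is of the more downhill half. Its class beside two others computed alike, in the order of their median reaction energies; each gives that median and the median of how far the bonds have come at the saddle points: a 1,3-dipolar cycloaddition of a nitrile ylide to an alkyne, 46 steps: -91.5 kcal/mol, 16%; a transfer of two hydrogens from an amine borane to a carbonyl group, 97 steps: -15.3 kcal/mol, 38%; this step's class, 284 steps: -6.2 kcal/mol, 46%. On a next step of this step's class allow for 4 points to either side of the class's median: eight of ten or more of its steps lie within that; less far the more downhill that next step is.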